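In `CO[c:5]1[cH:1][cH:2][cH:8]o1` a methoxy group sits on C5, which is also bonded to the ring oxygen, while C8, the other carbon next to that oxygen, bears a hydrogen. In `CCC[CH:4]=[O:6]` the carbonyl carbon C4 carries a propyl chain and a hydrogen and is double-bonded to O6. The reaction as drawn is `CO[c:5]1o[cH:8][cH:2][cH:1]1.CCC[CH:4]=[O:6]>>CCC[C@H:4]1[C@@H:8]2O[C@@:5](OC)([CH:1]=[CH:2]2)[O:6]1`. As drawn, from left to right, this step is a hetero-Diels-Alder reaction of a diene with a heterodienophile. Two bonds form, C8-C4 and C5-O6. C4-O6 drops to a single bond, C1-C5 and C8-C2 drop to single bonds, and C2-C1 rises to a double bond. At the endo transition state the reacting atoms form a ring of six atoms.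

The forecaster reasoned that positive character at C5 would be stabilised by the ring oxygen and the methoxy oxygen, and that this should lower the barrier. Against that, the five-membered ring would still have to give up its stabilisation, and the carbonyl pi bond should be hard to give up as well. The forecaster judged the barrier to be a balance of these effects. For the whole step it expected two new sigma bonds to pay for one carbon-oxygen pi bond, one ring pi bond and the ring stabilisation. It reasoned that a carbonyl partner would release less than an alkene. The forecaster thought the new centre at C5 would help somewhat, and that the step would run downhill.

For what follows, the level is ωB97M-V/def2-TZVP//B3LYP-D3(BJ)/def2-SVP in the gas phase, the energies are given in electronic energy and a barrier is counted from the separated molecules, unless something else is named. For this saddle point the calculation gives a 16.5 kcal/mol barrier at ωB97M-V/def2-TZVP//B3LYP-D3(BJ)/def2-SVP in the gas phase, in electronic energy, above the separated molecules. On the height of the climb, the blind forecast of 23.0 kcal/mol for the barrier in electronic energy above the separated molecules at ωB97M-V/def2-TZVP//B3LYP-D3(BJ)/def2-SVP in the gas phase turned out 6.5 kcal/mol too high.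

The two partners also form a complex at the reactant end of the path, and this minimum is a starting point of its own. That zero brings a 19.2 kcal/mol barrier at ωB97M-V/def2-TZVP//B3LYP-D3(BJ)/def2-SVP in the gas phase, in electronic energy, above the complex of the two partners. Counted from the complex of the two partners the barrier in electronic energy at B3LYP-D3(BJ)/def2-SVP in the gas phase is 4.6 kcal/mol higher than counted from the separated molecules. One caution: in a basis of this size each partner borrows the other's basis functions once the two are close, which lowers the complex and the transition state by a few kcal/mol against the separated molecules (basis-set superposition).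

The next question is the level of theory, with the geometries kept throughout. The barrier in electronic energy above the separated molecules in the gas phase, always with the saddle point and the minima on both sides as optimised at B3LYP-D3(BJ)/def2-SVP, comes to 14.5 kcal/mol at B3LYP-D3(BJ)/def2-SVP, 19.6 kcal/mol at B3LYP/6-31G(d), 16.9 kcal/mol at M06-2X/6-311+G(d,p), 14.6 kcal/mol at M06-2X/6-31G(d) and 16.5 kcal/mol at ωB97M-V/def2-TZVP. Taking the levels one by one, set against B3LYP-D3(BJ)/def2-SVP, B3LYP/6-31G(d)//B3LYP-D3(BJ)/def2-SVP raises the barrier, counted from the separated molecules, by 5.1 kcal/mol; both barriers are in electronic energy in the gas phase. Next, set against B3LYP-D3(BJ)/def2-SVP, M06-2X/6-311+G(d,p)//B3LYP-D3(BJ)/def2-SVP raises the barrier, counted from the separated molecules, by 2.4 kcal/mol; both barriers are in electronic energy in the gas phase. Finally, set against B3LYP-D3(BJ)/def2-SVP, M06-2X/6-31G(d)//B3LYP-D3(BJ)/def2-SVP moves the barrier, counted from the separated molecules, by 0.1 kcal/mol: the two values count as about the same; both barriers are in electronic energy in the gas phase.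

That leaves the place where the step leads. The step has a reaction energy of -5.3 kcal/mol at ωB97M-V/def2-TZVP//B3LYP-D3(BJ)/def2-SVP in the gas phase, in electronic energy, between the separate, relaxed molecules of the two sides. The blind forecast of -7.0 kcal/mol for the reaction energy in electronic energy between the separate, relaxed molecules of the two sides at ωB97M-V/def2-TZVP//B3LYP-D3(BJ)/def2-SVP in the gas phase turned out 1.7 kcal/mol too low, which counts as a hit. The path has a reaction energy of -2.6 kcal/mol at ωB97M-V/def2-TZVP//B3LYP-D3(BJ)/def2-SVP in the gas phase, in electronic energy, between the minima at the two ends of the path. The same path shows a reaction energy of 4.0 kcal/mol at B3LYP-D3(BJ)/def2-SVP in the gas phase, in electronic energy, between the minima at the two ends of the path.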